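`c1c([C@H:6]([C:1](=[O:2])[NH:3][c:7]2[n:4]cccn2)C(C)C)ccc(Cl)c1`

Two aromatic rings sit at opposite ends of this amide, with a chain of atoms between them. A benzene ring, bearing a chlorine atom opposite its point of attachment, is bonded to C6, while a pyrimidine ring is attached through C7, the ring carbon lying between its two ring nitrogens, one of which is labelled N4. The whole is drawn here: `c1c([C@H:6]([C:1](=[O:2])[NH:3][c:7]2[n:4]cccn2)C(C)C)ccc(Cl)c1`. C6 also carries an isopropyl group and one hydrogen, and it is bonded to the carbonyl carbon C1, which holds O2 and N3. N3 completes its set of bonds with H3 and with C7 of the pyrimidine ring.

No bond forms or breaks: this is a rotation around the bond from carbon to nitrogen of an N-aryl amide. The turning part is C1-N3, with O2 and C6 on its carbon end and H3 and C7 on its nitrogen end. The neural network potential OrbMol v2 supplied both energies and geometries. The benzene ring and the isopropyl group lie one bond beyond C1, on C6, and the ring nitrogen N4 lies one bond beyond C7.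

The drawing leaves several matters open. Which group on N3 lies on the side of O2 at each end of the turn, and how far do the torsions travel? Do the groups on N3 lean toward O2 halfway through? Does C1-N3 stretch during the turn, and do the neighbouring bonds at C1 respond? Does the nitrogen stay flat or fold into a pyramid? Does the pyrimidine ring stay still or follow? What does the passage cost, and where does it end in energy?

The side of O2 is held by C7 in the form it leaves and by H3 in the form it reaches. The torsion angle O2-C1-N3-H3 moves from about -160° in the form it leaves to 79° in the transition state and to about 20° in the form it reaches. The dihedral angle O2-C1-N3-C7 is about 5° in the form it leaves, -63° in the transition state and about -125° in the form it reaches. At the saddle point both groups on N3 lean toward O2, one on each face of the carbonyl plane.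

The bond lengths come next. C1-N3 reads 1.45 Å at the saddle, against 1.39 Å in the form it leaves and 1.41 Å in the form it reaches. C1-C6 measures 1.52 Å at the saddle, against 1.53 Å in the form it leaves and 1.53 Å in the form it reaches. At the saddle point C1-O2 reads 1.20 Å; it is 1.20 Å in the form it leaves and 1.21 Å in the form it reaches. The potential approximates ωB97M-V with def2-TZVPD.

The nitrogen end is read from its angles. In the form it leaves the total of the bond angles around N3 is 359°, at the saddle point about 350°, in the form it reaches 351°. The group joined through N3-C7 turns as well, and the tilt about N3-C7, counted from flat, goes from about 20° in the form it leaves to about 20° at the saddle and to about 10° in the form it reaches.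

Energies remain. Counting starts at the starting minimum, in gas-phase electronic energy. The turn passes over a saddle point 8.1 kcal/mol above the start. The path was followed from one initial conformer. The step ends 4.6 kcal/mol above its start. The profile also holds a barrier of 3.5 kcal/mol for the way back. Just one of the two ways over the top was calculated.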